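`CCSc1ccc(-c2nccs2)c2c1[C:3](=[O:2])C[C@@H](C)C2.[RuH2:6]<-1<-2(<-[C-]#[O+])<-[P](CC[NH:4]2CC[P]1(C)C)(C)C`

We begin with the organic partner, a ketone in which O2 sits on C3, and C3 belongs to a six-membered ring fused to a benzene ring. That benzene ring carries an ethylthio group and a thiazole ring, and the six-membered ring carries a methyl group at its stereocentre. The drawing ties the ketone to the metal by no bond at all, and we write the whole step on the board: `CCSc1ccc(-c2nccs2)c2c1[C:3](=[O:2])C[C@@H](C)C2.[RuH2:6]<-1<-2(<-[C-]#[O+])<-[P](CC[NH:4]2CC[P]1(C)C)(C)C>>CCSc1ccc(-c2nccs2)c2c1[C@@H:3]([O-:2])C[C@@H](C)C2.[RuH+:6]<-1<-2(<-[P](C)(C)CC[NH:4]2CC[P]1(C)C)<-[C-]#[O+]`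

Now we read off the metal. Ru6 carries H6 and a further hydrogen, and N4, bonded to Ru6, carries H4. The ligands of Ru6 at the start include carbon monoxide and an amine pincer with two dimethylphosphino arms, and an arrow in the drawing is a bond whose two electrons come from the ligand. In kind, the step is a hydride transfer from ruthenium to a carbonyl carbon, which gives an ion pair. The two molecules form a single complex at the start. The coordinates and energies are those of OrbMol v2, which is a neural network potential. By the drawing, C3-H6 forms while Ru6-H6 breaks. In the final drawing C3 is a new stereocentre, O2 carries the negative charge and Ru6 the positive one.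

The drawing leaves us several questions. Does H6 sit midway between Ru6 and C3 at the saddle point, or has it already gone over? How far does O2 reach towards H4 on the way, and does N4 keep H4? What holds the partners together at the end? How high is the climb, and how far uphill does the end lie?

We take the shape first. No bond lengths are given for the start and the end, as too few were checked. We look at the hydrogen in flight. C3-H6 stands at 1.59 Å at the transition state, and Ru6-H6 stands at 1.77 Å at the saddle. The angle Ru6-H6-C3 measures 147° at the saddle. Then we turn to the carbonyl and to the metal's hold on the nitrogen. O2-C3 measures 1.26 Å at the saddle point, and Ru6-N4 is 2.18 Å at the transition state. Then comes the other contact, where H4 meets O2. O2···H4 is 1.85 Å at the saddle, and at the transition state N4-H4 comes to 1.03 Å. At the transition state the angle N4-H4-O2 comes to 150°. Last, we go to the final structure. The step ends at an ion pair, in which O2 is held by H4 on N4, and at the end H6 still bridges to Ru6, although the drawing gives no bond.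

Now for the climb. OrbMol v2 was fitted to ωB97M-V/def2-TZVPD; a small network trained at this level on like steps corrected its electronic energies. Zero-point energy is not part of the electronic energies, while a hydrogen moves in this step. Energies are gas-phase electronic energy, counted from the starting minimum. Going up from there, we meet a 12.1 kcal/mol barrier. The barrier starts from a single conformer and arrangement of the partners, and a lower one is not ruled out. The second minimum sits 10.1 kcal/mol above the first. We also write on the board a barrier that comes to 2.0 kcal/mol for the way back. In one direction, forward or back, the barrier is near the error of the method.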